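`C1CO[B:2]([CH2:5][CH:7]=[CH2:1])O1.[CH2:9]=[O:3]`

Which bonds have to be made and broken? Look for C1-C9, B2-O3 and C5-B2 in this drawing: `C1CO[B:2]([CH2:5][CH:7]=[CH2:1])O1.[CH2:9]=[O:3]>>C1CO[B:2]([O:3][CH2:9][CH2:1][CH:7]=[CH2:5])O1`. The step drawn here, read from left to right, is an allylboration of an aldehyde. What do you have on the left? One molecule is `[CH2:1]=[CH:7][CH2:5][B:2]1OCCO1`. Its boron, B2, sits in a ring of five atoms with two oxygens and two methylene carbons, and its third bond goes to C5, the methylene end of an allyl group. From C5 the chain runs to C7, which bears one hydrogen, and on to the terminal methylene C1, joined to C7 by the double bond. The other molecule is `[CH2:9]=[O:3]`, formaldehyde: C9 carries two hydrogens and a double bond to O3. Now the changes. C1-C9 forms between the allyl terminus and the aldehyde carbon, B2-O3 forms between boron and the aldehyde oxygen, and C5-B2 breaks. O3-C9 drops to a single bond, C1-C7 drops to a single bond, and C7-C5 rises to a double bond. At the saddle point the reacting atoms form a ring of six atoms, a boat. And what is new in `[CH2:5]=[CH:7][CH2:1][CH2:9][O:3][B:2]1OCCO1`? Boron now bears three oxygens, and O3 carries an open chain of four carbons with a terminal double bond. On geometries from B3LYP-D3(BJ)/def2-SVP throughout: electronic energies in the gas phase, with barriers from the separated molecules. The barrier of this step: 3.7 kcal/mol at B3LYP-D3(BJ)/def2-SVP; 9.0 kcal/mol at B3LYP-D3(BJ)/def2-TZVP; the move, +5.3 kcal/mol. Eight of ten of the 56 steps of its class computed alike show a move between +5.6 kcal/mol and +8.1 kcal/mol, with a median of +6.6 kcal/mol: this step lies under the lower end of that span. Take the barrier at B3LYP-D3(BJ)/def2-SVP of a next step computed alike and add the median of its class; the barrier at B3LYP-D3(BJ)/def2-TZVP should lie within 1.5 kcal/mol of that: of the steps counted, eight of ten or more bear that out. This step's own barriers, 3.7 kcal/mol at B3LYP-D3(BJ)/def2-SVP and 9.0 kcal/mol at B3LYP-D3(BJ)/def2-TZVP, differ by 5.3 kcal/mol; the sum with the median, 10.3 kcal/mol, is 1.3 kcal/mol off, within the allowance; the allowance is the longer of the span's two sides from the median, so a step beyond the end nearer the median can still lie within the allowance. This step is one of the 56 steps counted.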